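Bonds to make and break in `[CH2:2]=[N+:7]=[N-:8].CC(C)(C)/[CH:3]=[CH:9]/[N+](=O)[O-]>>CC(C)(C)[C@@H:3]1[N:8]=[N:7][CH2:2][C@H:9]1[N+](=O)[O-]`: C2-C9 and N8-C3 form, while C2-N7 and C9-C3 each drop to a single bond, and no pair of bonded atoms comes apart. The step drawn here, read from left to right, is a 1,3-dipolar cycloaddition of a diazo compound to an alkene. On the left, the molecule with three heavy atoms is diazomethane, a chain of C2, N7 and N8. C2 is a methylene end with two hydrogens, N7 carries the formal plus charge, and N8, the terminal nitrogen, carries the formal minus charge and has N7 as its sole partner. The other molecule is a nitroalkene whose two alkene carbons, C3 and C9, each have one hydrogen. C3 bears a tert-butyl group, C9 bears the nitro group, and the two groups are drawn trans across the double bond. On the right stands one molecule, a ring of five atoms running C3, N8, N7, C2, C9 and back to C3. N7 and N8 are joined by a double bond there and carry no formal charge. Read by substituent, the tert-butyl carbon C3 is the one that gains nitrogen, and the nitro carbon C9 the one that gains carbon. C3 and C9 are adjacent stereocentres, each drawn with a defined configuration. Each reaction energy is taken between the separate, relaxed molecules of the two sides; the two levels differ in how the energy is computed, not in the structures: the geometries are those of B3LYP-D3(BJ)/def2-SVP; the comparison is of electronic energies in the gas phase. The reaction energy of this step is -35.1 kcal/mol at B3LYP-D3(BJ)/def2-SVP, -29.6 kcal/mol at B3LYP-D3(BJ)/def2-TZVP; the shift is +5.5 kcal/mol. For this class (719 counted steps), the shift has a median of +4.7 kcal/mol, eight of ten from +3.8 kcal/mol to +6.3 kcal/mol; this step is among those counted and lies inside that span. On a further step of the class, the reaction energy at B3LYP-D3(BJ)/def2-TZVP is estimated as the one at B3LYP-D3(BJ)/def2-SVP plus 4.7 kcal/mol, with a margin of 1.6 kcal/mol, that span's farthest reach from its median; what the margin covers is the shift's spread among the counted steps, not the error of either level. For this step the rule yields -35.1 kcal/mol plus 4.7 kcal/mol, that is -30.4 kcal/mol, against -29.6 kcal/mol at B3LYP-D3(BJ)/def2-TZVP, 0.8 kcal/mol away, inside the margin. This step's reaction energy is better taken from ωB97M-V/def2-TZVP, which on the same geometries gives -39.9 kcal/mol.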